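Question: which bonds change in `O=[N+]([O-])c1ccc([N:4]2[C:8](=O)[CH2:6][CH2:1]2)cc1>>O=[N+]([O-])c1ccc([N:4]=[C:8]=O)cc1.[CH2:6]=[CH2:1]`, and what does the reaction energy of this step come to?

Answer: among the reacting atoms on the left side, N4 carries a nitrophenyl ring whose nitro group stands para to N4, C8 carries the carbonyl oxygen, and C6 and C1 are methylene carbons with two hydrogens each and no other substituent. The reactant `O=C1CCN1c1ccc([N+](=O)[O-])cc1` is one molecule with a four-membered ring of one nitrogen and three carbons. The product side holds two molecules, the aryl isocyanate `O=C=Nc1ccc([N+](=O)[O-])cc1` and ethene `C=C`. As drawn, from left to right, this step is a [2+2] cycloreversion of a beta-lactam to an alkene and an isocyanate.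

Two bonds of the ring break. C6-C8 breaks, which parts the carbonyl carbon from its methylene neighbour. C1-N4 breaks, which parts the other methylene carbon from the ring nitrogen. No bond on the product side joins a pair of atoms that was unbonded on the left; the new bonds are second bonds between atoms already joined. C6-C1 rises to a double bond, and these two methylene carbons make up ethene. N4-C8 rises to a double bond, and C8 stands as the central carbon of the cumulated isocyanate unit, with N4 as its nitrogen end.

In this class one molecule becomes two; energies, geometries and harmonic frequencies alike come from B3LYP-D3(BJ)/def2-SVP, gas phase; a reaction energy here is the product side's energy less the reactant side's, taken between the separate, relaxed molecules of the two sides; 298.15 K, every species an ideal gas at 1 atm. In electronic energy the reaction energy is 22.4 kcal/mol, in free energy 6.0 kcal/mol: this step's correction comes to -16.4 kcal/mol. By itself the entropy term is -13.2 kcal/mol: each of the two products has translation and rotation of its own, where the one reactant had a single share; zero-point energy and thermal enthalpy make up the other -3.2 kcal/mol of the correction. For the 8,144 computed steps of whatever class in which one molecule becomes two, the largest with 24 non-hydrogen atoms, the middle one of the corrections is -15.1 kcal/mol; four in five stay between -17.1 kcal/mol and -13.3 kcal/mol; a step of an unknown class can go by this: take 15.1 kcal/mol off its electronic reaction energy, give or take 2.0 kcal/mol. The margin is too narrow for some kinds of splitting, though, which take off about 18 kcal/mol. In this class by itself 46 steps are counted: a median correction of -16.8 kcal/mol, with four in five from -17.9 kcal/mol to -16.2 kcal/mol; the step told here stands inside that range. With the class known, take 16.8 kcal/mol off a further step's electronic reaction energy to get the one in free energy, with a margin of 1.1 kcal/mol, that range's farthest reach from its median; a margin here is on the correction alone, not on the reaction energy's own accuracy. The coarser rule, worked on this step, gives 7.3 kcal/mol where the calculation has 6.0 kcal/mol: 1.3 kcal/mol apart, inside the coarser rule's margin of 2.0 kcal/mol. By the class's median, 22.4 kcal/mol less 16.8 kcal/mol, the estimate for this step is 5.6 kcal/mol: a gap of 0.4 kcal/mol to the computed 6.0 kcal/mol, inside the class's margin of 1.1 kcal/mol; the nearer estimate is the class's.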